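`O=[C:5]([N:9]=[N+:7]=[N-:2])[CH2:3]COc1ccccc1>>[N:2]#[N:7].O=[C:5]=[N:9][CH2:3]COc1ccccc1`

`O=[C:5]([N:9]=[N+:7]=[N-:2])[CH2:3]CC(F)(F)F>>[N:2]#[N:7].O=[C:5]=[N:9][CH2:3]CC(F)(F)F`

The two reactions shown share their class: either one, taken from left to right as drawn, is a Curtius rearrangement.

Same in both, the phenoxy member and the trifluoromethyl member: the reacting core. Each has one molecule on the left-hand side, an acyl azide, with C5 as the carbonyl carbon, bonded to C3 on one side and to the azide chain N9, N7, N2 on the other. Each has two molecules on the right-hand side: dinitrogen, made of N2 and N7, and an isocyanate, where N9 stands between C5 and C3. New on the right: the C3-N9 bond forms. Gone from the left: C3-C5 breaks and N9-N7 breaks. Also as drawn: C5-N9 rises to a double bond, and N7-N2 rises to a triple bond.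

The one changed group is phenoxy in the phenoxy member and trifluoromethyl in the trifluoromethyl member. It sits on none of the atoms whose bonds change. On the left-hand side it hangs on the methylene carbon next to C3, the phenoxy group through its oxygen, the trifluoromethyl group through its carbon. On the right-hand side it belongs to the isocyanate, and the same methylene carbon links it to C3, which is now bonded to N9.

Either member's reaction energy is a difference between the separate, relaxed molecules of the two sides: right-hand side less left-hand side; which member has the lower, that is the more negative, reaction energy is said only for differences above 1.0 kcal/mol; the four numbers rest on the structures optimised at B3LYP-D3(BJ)/def2-SVP; the reaction energies compared are electronic ones, for the gas phase.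

At M06-2X/def2-TZVP the phenoxy member shows a reaction energy of -54.2 kcal/mol, the trifluoromethyl member one of -50.2 kcal/mol: the phenoxy member is lower in reaction energy by 4.0 kcal/mol.

The phenoxy member has a reaction energy of -54.4 kcal/mol at ωB97M-V/def2-TZVP, the trifluoromethyl member one of -50.5 kcal/mol: a difference of 3.9 kcal/mol, and the phenoxy member lies lower.

The difference, the trifluoromethyl member's reaction energy less the phenoxy member's, is itself a reaction energy: that of a formal exchange, the trifluoromethyl member's reaction run forwards and the phenoxy member's run backwards.

The phenoxy member's reaction energy shifts by -0.2 kcal/mol between M06-2X/def2-TZVP and ωB97M-V/def2-TZVP; the trifluoromethyl member's shifts by -0.3 kcal/mol; the difference between the two changes by 0.1 kcal/mol, from +4.0 kcal/mol to +3.9 kcal/mol.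

In this class, where 297 pairs of 203 reactions are counted, signs aside, the median is 0.2 kcal/mol for a reaction energy's shift and 0.1 kcal/mol for a difference's change, and 0.3 kcal/mol bounds the change in eight pairs out of ten; of 143 pairs with a lower member at M06-2X/def2-TZVP, that member is still the lower at ωB97M-V/def2-TZVP in 138, the other one in none, and the call is too close in 5; this pair was itself counted for the class.

For one more pair from the class, take the difference at ωB97M-V/def2-TZVP to be its value at M06-2X/def2-TZVP: within 0.3 kcal/mol of that value eight times out of ten; the ranking is kept in 138 of 143 ranked pairs; single reaction energies are shifted at least twice as much, 0.2 kcal/mol against 0.1 kcal/mol in the median; the counts compare one setting with the other and give no verdict on either level.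

Carried over unchanged, this pair's difference would be off by 0.1 kcal/mol, within the 0.3 kcal/mol allowed; at M06-2X/def2-TZVP as at ωB97M-V/def2-TZVP, the lower reaction energy belongs to the phenoxy member.

How often such an estimate holds was counted on some computed cases of the class; for further cases it may hold less often.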